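`C[SiH:3](C)[O:9]/[CH:7]=[CH:4]\[C:6](c1ncco1)=[O:8]`

The bond O8-Si3 forms and the bond O9-Si3 breaks in `C[SiH:3](C)[O:9]/[CH:7]=[CH:4]\[C:6](c1ncco1)=[O:8]>>C[SiH:3](C)[O:8]/[C:6](c1ncco1)=[CH:4]\[CH:7]=[O:9]`. The step drawn here, read from left to right, is a 1,5-shift of a silyl group between the two oxygens of a silyl enol ether of a 1,3-dicarbonyl compound.

What does the silicon carry in the reactant? Si3 bears two methyl groups and one hydrogen, and its single bond to O9 is its one link to the rest of the molecule. The same three groups stay on Si3 in the product.

What lies between the two oxygens? A chain of three carbons, C7, C4 and C6, joins O9 to O8. C7 bears O9 and one hydrogen, and C4 bears one hydrogen. A double bond joins C7 to C4, and O9 and C6 stand cis across it. C6 is a ketone carbon, with a double bond to O8.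

What else does C6 carry? Its third neighbour is an oxazole ring of five atoms, joined through the ring carbon that lies between the nitrogen and the oxygen. This ring is drawn the same on both sides of the reaction.

What happens to the bonds of the chain? C6-C4 rises to a double bond and C7-O9 rises to a double bond. O8-C6 drops to a single bond and C4-C7 drops to a single bond.

What is new in the product, `C[SiH:3](C)[O:8]/[C:6](=[CH:4]\[CH:7]=[O:9])c1ncco1`? C7 is now an aldehyde carbon, bearing O9 and one hydrogen. C6 now bears the silylated O8 and the oxazole ring, and O8 and C7 stand cis across the new double bond to C4.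

Electronic energies in the gas phase, barriers from the reactant at its lowest located minimum; both levels on geometries from B3LYP-D3(BJ)/def2-SVP. The barrier of this step: 8.9 kcal/mol at B3LYP-D3(BJ)/def2-SVP; 9.9 kcal/mol at B3LYP-D3(BJ)/def2-TZVP; the move, +1.0 kcal/mol. For that change the class's median is +0.8 kcal/mol over 49 steps computed alike; eight of ten lie between +0.2 kcal/mol and +1.5 kcal/mol; this step lies inside that span. In eight of ten or more of these steps the class's median, added to the barrier at B3LYP-D3(BJ)/def2-SVP, gave the barrier at B3LYP-D3(BJ)/def2-TZVP to within 0.7 kcal/mol: on a next step of the class computed alike allow for that much. On this step itself 8.9 kcal/mol with the median added gives 9.7 kcal/mol, 0.2 kcal/mol from the 9.9 kcal/mol at B3LYP-D3(BJ)/def2-TZVP: within that allowance.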